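Seeing a three-membered carbon ring next to a lone water molecule, the forecaster thought of water adding over one ring bond in a single four-centre event. What the drawn structures say is plain enough. The reactants are `C[CH:9]1C[CH:8]1ON` and `[OH2:1]`, and the product is the open chain `C[CH:9](C[CH2:8]ON)[OH:1]`. C9 bears the methyl group and C8 bears the aminooxy group. Four bonds change between the two sides. C8-H1 forms and C9-O1 forms. O1-H1 breaks and C9-C8 breaks. The four reacting atoms make up a ring of four at the saddle point.

The forecaster reasoned that such a step should cost a great deal, because a ring bond and the oxygen-hydrogen bond of water would both have to be largely broken while the two new bonds were poorly developed. It reasoned that bare water should be a poor proton donor toward carbon. Opening the small ring was expected to help the product side and to do little for the barrier. The forecaster argued that the methyl group should let C9 tolerate some positive character, and that the aminooxy group should steady negative charge on C8. This polarised cleavage was expected to bring the barrier down somewhat, though the forecaster thought the cost of the four-centre proton transfer would remain. For the geometry, the ring bond was expected to be stretched beyond its bonded length, and the hydrogen was expected to sit roughly between oxygen and C8. The forecaster judged breaking and making to be about equally advanced, and it reasoned that the transition state should therefore be central.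

Now to the geometry of the saddle point itself. The calculation gives C8-H1 at 1.29 Å and C9-O1 at 2.45 Å and O1-H1 at 1.32 Å and C9-C8 at 2.15 Å at the transition state. A word on terms is needed here: by bond order is meant the Wiberg bond order in the IAO basis, by charge the IAO charge, at B3LYP-D3(BJ)/def2-SVP on the data set's geometries. On the two bonds that form: the bond order of C9-O1 at the transition state, 0.28, is smaller than that of C8-H1, 0.53. On the two bonds that break: the bond order of C9-C8 at the transition state, 0.23, is smaller than that of O1-H1, 0.36. Measured as a share of each bond's own change, C9-C8 has made 76% of its change in bond order at the transition state, and C9-O1 has made 29% of its change in bond order. At C9, then, breaking runs ahead of making, whereas the forecaster had judged the two to be about equally advanced. The two bonds to the hydrogen come next: O1-H1 and C8-H1 are about equally far along at the transition state. Over the whole set, the four forming and breaking bonds have made 55% of their change in bond order on average at the transition state. The charges that the calculation gives are 0.12 e on C9 and -0.09 e on C8.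

The question of height is next, and it needs a convention: unless something else is named, an energy here is an electronic energy at B3LYP-D3/TZVP in the gas phase, and a barrier is counted from the separate reactants, each as the data set optimised it on its own. The RGD1 data set reports no path followed from this saddle point at a DFT level; it assigned the saddle point to this reaction with a trained classifier; the energies, at B3LYP-D3/TZVP, are the set's own, and the bond orders and charges are ours, at B3LYP-D3(BJ)/def2-SVP on the set's geometries. For the forward direction the calculation gives a barrier of 63.8 kcal/mol in electronic energy at B3LYP-D3/TZVP in the gas phase (above the separate reactants, each as the data set optimised it on its own). Between the two sides it gives a reaction energy in electronic energy at B3LYP-D3/TZVP in the gas phase (between the molecules of the two sides, each as the data set optimised it on its own) that comes to -23.6 kcal/mol. For the way back it gives a reverse barrier in electronic energy at B3LYP-D3/TZVP in the gas phase (above the product as the data set optimised it on its own) that comes to 87.4 kcal/mol.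

That leaves the verdicts, item by item. On the height: the blind forecast of 48.0 kcal/mol for the barrier in electronic energy at B3LYP-D3/TZVP in the gas phase (above the separate reactants, each as the data set optimised it on its own) came out 15.8 kcal/mol too low. On the water bond: the blind forecast of 1.25 Å for O1-H1 at the transition state came out 0.07 Å too short, which counts as a hit. On the ring bond: the forecast of 2.05 Å for C9-C8 came out 0.10 Å too short, which counts as a hit. On the look of the saddle point: the blind forecast that the transition state would be central holds: the saddle point is central.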